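`[CH:9]#[N+:2][S-:7].C[C:3](C)=[CH:6]OC(F)(F)F>>C[C:3]1(C)[S:7][N:2]=[CH:9][C@@H:6]1OC(F)(F)F`

`N#CC[C:9]#[N+:2][S-:7].C[C:3](C)=[CH:6]OC(F)(F)F>>C[C:3]1(C)[S:7][N:2]=[C:9](CC#N)[C@H:6]1OC(F)(F)F`

Read from left to right, both reactions drawn here are of one class: each is a 1,3-dipolar cycloaddition of a nitrile sulfide to an alkene.

The single change between the two structures is the group on C9: the hydrogen member carries a hydrogen atom there, and the cyanomethyl member carries a cyanomethyl group, a methylene carbon bonded to a cyano group. In each member the nitrile sulfide is a chain of three reacting atoms, C9, N2 and S7. C9 and N2 are joined by a triple bond as drawn, N2 bears a positive formal charge, and S7 bears a negative one. The alkene partner is the same molecule in both members. Its double bond joins C3, which carries two methyl groups, to C6, which carries a hydrogen atom and a trifluoromethoxy group bound through oxygen. Two bonds form in each member: C9-C6 joins the nitrile carbon to the oxygen-bearing alkene carbon, and S7-C3 joins the sulfur to the carbon with the two methyl groups. No bond breaks as drawn. C6-C3 drops to a single bond, and C9-N2 is drawn as a double bond in the product. The varied group therefore stands directly on an atom that gains a bond, and its cyano carbon lies two bonds from C9. Each product is a neutral five-membered ring of S7, N2, C9, C6 and C3, with C6 drawn as a stereocentre.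

All barriers here come from one level, B3LYP-D3(BJ)/def2-SVP, in the gas phase; each structure is optimised at B3LYP-D3(BJ)/def2-SVP, and the harmonic frequencies are computed on it at the same level; which barrier is the lower is said only for gaps over 1.0 kcal/mol; the zero of both barriers is the separated molecules; for the free energies every molecule counts as an ideal gas at 1 atm and 298.15 K; the free energy, unlike the electronic energy, counts that two separate molecules give up free motion to reach one saddle point.

In electronic energy one finds a barrier of 8.3 kcal/mol for the hydrogen member and of 3.8 kcal/mol for the cyanomethyl member: the cyanomethyl member has the lower barrier, by 4.5 kcal/mol.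

In free energy the calculation gives 20.7 kcal/mol for the hydrogen member and 17.4 kcal/mol for the cyanomethyl member, a gap of 3.3 kcal/mol with the cyanomethyl member as the lower.

With the change of the kind of energy the hydrogen member's barrier moves by +12.4 kcal/mol and the cyanomethyl member's by +13.6 kcal/mol: the gap (the cyanomethyl member's barrier less the hydrogen member's) goes from -4.5 kcal/mol to -3.3 kcal/mol and so moves by 1.2 kcal/mol.

With 522 pairs of 364 reactions of this class counted, the same change of the kind of energy moves a barrier by 13.0 kcal/mol in the median and a pair's gap by 0.5 kcal/mol, sizes without sign; eight of ten gaps move by 1.0 kcal/mol or less; of the 284 pairs whose gap is called in electronic energy, the order in free energy is the same in 229, the reverse in 1 and too close to call in 54; this pair is one of those counted.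

As for a further pair of this class, the gap in free energy is estimated as the gap in electronic energy, plus or minus 1.0 kcal/mol in eight cases of ten; against a gap's 0.5 kcal/mol, a barrier's own median move is 13.0 kcal/mol: twice as much or more; none of these numbers says how accurate the harmonic treatment is.

Here the gap moves by 1.2 kcal/mol, which is beyond the allowance of 1.0 kcal/mol; the pair's order holds: the cyanomethyl member has the lower barrier in electronic energy and in free energy.

How often such an estimate holds was counted on some computed cases of the class; for further cases it may hold less often.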